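`CC(C)(C)/[CH:3]=[CH:6]\[CH2:1][N:4]=[N+:7]=[N-:5]>>CC(C)(C)[C@H:3]([CH:6]=[CH2:1])[N:5]=[N+:7]=[N-:4]`

`c1ccc(/[CH:3]=[CH:6]\[CH2:1][N:4]=[N+:7]=[N-:5])nc1>>c1ccc([C@@H:3]([N:5]=[N+:7]=[N-:4])[CH:6]=[CH2:1])nc1`

Read from left to right, both reactions drawn here are of one class: each is a [3,3]-sigmatropic shift of an allylic azide (Winstein rearrangement).

The two structures differ in the group on C3: a tert-butyl group in the tert-butyl member, a 2-pyridyl group in the 2-pyridyl member. All else in the two reactants is the same. Each reactant is an allylic azide: a chain of three carbons, C3, C6 and C1, with a double bond between C3 and C6 and an azide on the methylene carbon C1. The azide is bound through N4, with N7 in its middle and N5 at its end. In both reactions N5-C3 forms and N4-C1 breaks, in the same step; C1-C6 rises to a double bond and C6-C3 drops to a single bond. The varied group sits on C3, an atom that gains a bond. In the tert-butyl member it is joined to C3 through a quaternary carbon carrying three methyl groups; in the 2-pyridyl member, through the ring carbon next to the ring nitrogen. Each product is an allylic azide as well: C3 carries a hydrogen, the varied group, the azide, now bound through N5 with N4 as its free end, and a vinyl group made up of C6 and C1.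

The level and the medium stay the same throughout: B3LYP-D3(BJ)/def2-SVP, in the gas phase; a barrier means, for both members, the height above the reactant at its lowest located minimum; gaps of 1.0 kcal/mol or less are left uncalled; the geometries come from B3LYP-D3(BJ)/def2-SVP for both kinds of energy, the harmonic frequencies from the same level; for the free energies every molecule counts as an ideal gas at 1 atm and 298.15 K.

For the tert-butyl member the barrier in electronic energy is 24.3 kcal/mol, for the 2-pyridyl member it is 26.5 kcal/mol; between the two lies a gap of 2.2 kcal/mol, the tert-butyl member being the lower.

In free energy one finds a barrier of 24.2 kcal/mol for the tert-butyl member and of 26.0 kcal/mol for the 2-pyridyl member; the tert-butyl member's is the lower by 1.8 kcal/mol.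

Between electronic energy and free energy the two barriers move by -0.1 kcal/mol (the tert-butyl member) and -0.5 kcal/mol (the 2-pyridyl member); taken as the 2-pyridyl member's barrier less the tert-butyl member's, the gap is +2.2 kcal/mol in electronic energy and +1.8 kcal/mol in free energy, a move of 0.4 kcal/mol.

Over 107 counted pairs, made of 83 reactions of this class, barriers move by 0.1 kcal/mol in the median, gaps by 0.3 kcal/mol, each taken without its sign; in eight of ten pairs the gap moves by 0.6 kcal/mol at most; counted over the 93 pairs whose gap is called in electronic energy: the same order in free energy in 88, the other order in none, too close to call in 5; this pair is one of those counted.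

Should a further pair of this class come up, the gap in electronic energy stands for the gap in free energy, give or take 0.6 kcal/mol in eight cases of ten; a barrier by itself moves by 0.1 kcal/mol in the median, no further than a gap (0.3 kcal/mol); these numbers leave aside how near the harmonic treatment comes to the truth.

For this pair the gap's move is 0.4 kcal/mol: within the 0.6 kcal/mol that covers eight cases of ten; and the order stands: the lower barrier is the tert-butyl member's in electronic energy and in free energy.

How often such an estimate holds was counted on some computed cases of the class; for further cases it may hold less often.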